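Drawn as `C[C:8]1=[C:4](c2cccnc2)[CH2:2][C:7](=[O:1])[CH2:3]1>>C[C:8]([C:4](c1cccnc1)=[CH2:2])=[CH2:3].[C-:7]#[O+:1]`, the step breaks C2-C7 and C3-C7, and no new link between atoms is made. C7 leaves the ring with O1 as carbon monoxide, a molecule of two atoms with a triple bond between them and a formal charge on each. The reactant is a ketone with a five-membered ring. In that ring C7 carries the carbonyl oxygen O1, and the two methylene carbons C2 and C3 stand on either side of it. C2 is joined to C4 and C3 to C8, and C4 and C8 are the two carbons of the ring double bond. C4 bears a pyridyl group, attached through one of its ring carbons, and C8 bears a methyl group. The other product is an open-chain diene, with no ring left at the atoms that formed the ketone's ring. In it C2-C4 rises to a double bond and C8-C3 rises to a double bond, while C4-C8 drops to a single bond. C2 and C3 are now methylene ends.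

The numbers of 32 reactions of our own computing, each, as drawn, a cheletropic loss of carbon monoxide from a cyclic ketone to a diene, stand together on a card (a summary in numbers, counted over reactions of one class) of this reaction's class; these reactions all start from a 3-cyclopentenone with a chloro, methoxycarbonyl, methyl, phenyl or trifluoromethyl group on one double-bond carbon and an aryl or hetaryl group on the other. From one of the card's reactions to the next the group on the other double-bond carbon changes. At ωB97M-V/def2-TZVP//B3LYP-D3(BJ)/def2-SVP in the gas phase, all energies are electronic; a barrier counts from the minimum at the reactant end of the path. The card's barriers: median 57.3 kcal/mol; eight in ten from 55.0 kcal/mol to 58.1 kcal/mol. The card checks itself: one member is left out and estimated by the median of the rest, and so each in turn; the mean miss is 0.9 kcal/mol, and 81% of the members are met within two kcal/mol. The other members' median gives this reaction 57.3 kcal/mol. Computed for this reaction itself, the barrier is 57.8 kcal/mol. Held against the range that eight in ten of the card's barriers fill, this barrier lies inside it. The estimate came out 0.5 kcal/mol too low, a miss smaller than the card's mean error of 0.9 kcal/mol. The two breaking bonds go by length on the card: the shorter of each reaction with the shorter ones, the longer with the longer; at the saddle point, eight of ten of the card's reactions show the shorter breaking bond (C2-C7 here) at 2.07 Å to 2.12 Å; estimate 2.09 Å, calculation 2.08 Å; eight of ten of the card's reactions show the longer breaking bond (C3-C7 here) at 2.13 Å to 2.19 Å; estimate 2.16 Å, calculation 2.16 Å.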